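The bonds to make in `[cH:3]1[cH:1][n:6][n:5][cH:4][n:7]1.CO/[CH:2]=[CH:10]/C#N>>CO[C@@H:2]1[C@H:4]2[N:5]=[N:6][C@H:1]([CH:3]=[N:7]2)[C@H:10]1C#N` are C1-C10 and C4-C2, and no bond has to break outright. Every other change in this step is a change of bond order, so the useful thing is to walk round the structures and see where each new bond lands.

Start with `[cH:3]1[cH:1][n:6][n:5][cH:4][n:7]1`. It is a ring of six atoms, three of them nitrogen, running C3, C1, N6, N5, C4, N7 and back to C3. C1 and C4 stand opposite each other across the ring, with N6 and N5 on one side and C3 and N7 on the other. C1, C3 and C4 each carry one hydrogen.

The other reactant is `CO/[CH:2]=[CH:10]/C#N`. Its two alkene carbons are C2, which carries the methoxy group, and C10, which carries the cyano group. C2 is joined to C4 in the product and C10 is joined to C1, so the methoxy carbon ends up on the carbon between N5 and N7, and the cyano carbon on the carbon between C3 and N6. C1-C10 and C4-C2 both form in the same step.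

Now count what that does to the rest. C10-C2 drops to a single bond. The ring bonds C3-C1, C1-N6, N5-C4 and C4-N7 each drop to a single bond as well. N6-N5 rises to a double bond, and C3-N7 rises to a double bond.

The product is `CO[C@@H:2]1[C@H:4]2[N:5]=[N:6][C@H:1]([CH:3]=[N:7]2)[C@H:10]1C#N`. C1 and C4 are its bridgehead carbons, linked by three bridges of two atoms each: N6 and N5, C3 and N7, C10 and C2. As drawn, C1, C2, C4 and C10 are all stereocentres.

No structure was relaxed in a solvent: each number there rests on single points at the gas-phase geometries and is set against the gas phase; energies are electronic, at B3LYP-D3(BJ)/def2-SVP, the barrier counted from the complex of the two partners; 0.5 kcal/mol or less counts as about the same. The calculation gives a barrier of 34.4 kcal/mol in the gas phase for this step. The conductor-like model lowers the barrier by 1.0 kcal/mol in acetonitrile and lowers it by 0.4 kcal/mol in toluene: the second counts as about the same as in the gas phase. SMD lowers the barrier by 0.4 kcal/mol in acetonitrile and raises it by 0.8 kcal/mol in toluene: the first counts as about the same as in the gas phase. For toluene SMD leaves the barrier 1.2 kcal/mol above the conductor-like model's, the larger of the two gaps between the models. The charges are IAO charges. The labelled atoms are C1, C3, C4, N5, N6 and N7 of the nitrogen ring and the alkene carbons C2 and C10, and at them C1-C10 and C4-C2 form, C10-C2, C3-C1, C1-N6, N5-C4 and C4-N7 drop to single bonds, and N6-N5 and C3-N7 rise to double bonds. At the transition state the labelled atoms bear 0.17 e less charge, signs aside, than at the reactant end of the path. Of every 100 steps computed alike whose labelled atoms bear over 0.10 e less charge, signs aside, at the transition state, acetonitrile in the conductor-like model lowers the barrier in 31, leaves it about the same in 36 and raises it in 33: this step is one of the 31 with the lower barrier; in SMD acetonitrile leaves this step's barrier about the same.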